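`C[C:9]1=[CH:2][C:5](=O)[C@@H:3]1c1ccco1`

C3 carries a hydrogen and a furan ring, and it is bonded to the carbonyl carbon C5 and to C9. C9 carries a methyl group and is double-bonded to C2, which carries a hydrogen. The reactant holds a four-membered ring with the carbonyl group in it. The reaction as drawn is `C[C:9]1=[CH:2][C:5](=O)[C@@H:3]1c1ccco1>>C/[C:9]([CH:2]=[C:5]=O)=[CH:3]/c1ccco1`. Between the two sides, C5-C3 breaks, C5-C2 rises to a double bond, C9-C3 rises to a double bond and C2-C9 drops to a single bond.

The step drawn here, read from left to right, is an electrocyclic ring opening of a cyclobutenone to a vinylketene.

How high is the barrier of this step? The level is ωB97M-V/def2-TZVP//B3LYP-D3(BJ)/def2-SVP in the gas phase and the energies are given in electronic energy, unless something else is named; a barrier is counted from the minimum at the reactant end of the path. The calculation finds a barrier of 29.6 kcal/mol in electronic energy above the minimum at the reactant end of the path at ωB97M-V/def2-TZVP//B3LYP-D3(BJ)/def2-SVP in the gas phase.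

What becomes of that number when zero-point energy enters? Zero-point energy is the vibrational energy that a molecule keeps even at absolute zero. The same saddle point now stands at a barrier of 27.8 kcal/mol in electronic energy with zero-point energy above the minimum at the reactant end of the path at ωB97M-V/def2-TZVP//B3LYP-D3(BJ)/def2-SVP in the gas phase.

And in the thermal quantities? Enthalpy comes next, with a barrier of 27.9 kcal/mol in enthalpy above the minimum at the reactant end of the path at ωB97M-V/def2-TZVP//B3LYP-D3(BJ)/def2-SVP in the gas phase. Free energy then gives a barrier of 27.7 kcal/mol in free energy (harmonic, 1 atm) above the minimum at the reactant end of the path at ωB97M-V/def2-TZVP//B3LYP-D3(BJ)/def2-SVP in the gas phase.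

What do the low modes and the standard state do to the free energy? Treating the low modes after Grimme, the step has a barrier of 27.7 kcal/mol in free energy (low modes after Grimme, 1 atm) above the minimum at the reactant end of the path at ωB97M-V/def2-TZVP//B3LYP-D3(BJ)/def2-SVP in the gas phase. Changing the standard state brings a barrier of 27.7 kcal/mol in free energy (harmonic, 1 M) above the minimum at the reactant end of the path at ωB97M-V/def2-TZVP//B3LYP-D3(BJ)/def2-SVP in the gas phase, and with both changes the computed value is a barrier of 27.7 kcal/mol in free energy (low modes after Grimme, 1 M) above the minimum at the reactant end of the path at ωB97M-V/def2-TZVP//B3LYP-D3(BJ)/def2-SVP in the gas phase.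

The same passage can be followed at the level of the geometries. There, going from electronic energy to electronic energy with zero-point energy at B3LYP-D3(BJ)/def2-SVP in the gas phase lowers the barrier, counted from the minimum at the reactant end of the path, by 1.8 kcal/mol. For the last of these kinds, going from electronic energy to free energy (low modes after Grimme, 1 M) at B3LYP-D3(BJ)/def2-SVP in the gas phase lowers the barrier, counted from the minimum at the reactant end of the path, by 1.9 kcal/mol.

What does the level of theory do when the structures stay fixed? With the saddle point and the minima on both sides kept as optimised at B3LYP-D3(BJ)/def2-SVP, the barrier in electronic energy above the minimum at the reactant end of the path in the gas phase comes to 25.6 kcal/mol at B3LYP-D3(BJ)/def2-SVP, 28.8 kcal/mol at M06-2X/6-311+G(d,p), 28.7 kcal/mol at PBE0-D3(BJ)/def2-SVP, 31.8 kcal/mol at ωB97X-D/def2-SVP and 29.6 kcal/mol at ωB97M-V/def2-TZVP.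

How far does each stand from the level of the geometries? In electronic energy in the gas phase, the change from B3LYP-D3(BJ)/def2-SVP to M06-2X/6-311+G(d,p)//B3LYP-D3(BJ)/def2-SVP raises the barrier, counted from the minimum at the reactant end of the path, by 3.2 kcal/mol. Next, in electronic energy in the gas phase, the change from B3LYP-D3(BJ)/def2-SVP to PBE0-D3(BJ)/def2-SVP//B3LYP-D3(BJ)/def2-SVP raises the barrier, counted from the minimum at the reactant end of the path, by 3.2 kcal/mol. Finally, in electronic energy in the gas phase, the change from B3LYP-D3(BJ)/def2-SVP to ωB97X-D/def2-SVP//B3LYP-D3(BJ)/def2-SVP raises the barrier, counted from the minimum at the reactant end of the path, by 6.3 kcal/mol.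

Where does the step lead? The step has a reaction energy in electronic energy between the minima at the two ends of the path at B3LYP-D3(BJ)/def2-SVP in the gas phase that comes to -6.4 kcal/mol. The step shows a reaction energy in electronic energy between the minima at the two ends of the path at ωB97M-V/def2-TZVP//B3LYP-D3(BJ)/def2-SVP in the gas phase that comes to -1.3 kcal/mol.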